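Question: for the step `N#Cc1cccc([N:4]2[CH2:9][CH2:8][C:2]2=O)c1>>N#Cc1cccc([N:4]=[C:2]=O)c1.[CH2:9]=[CH2:8]`, what barrier and reaction energy does the calculation give, and how far do these numbers differ from level to level?

Answer: C8-C2 breaks and C9-N4 breaks, while C8-C9 rises to a double bond and N4-C2 rises to a double bond. In the reactant these four atoms make up a four-membered ring, with the carbonyl oxygen on C2 and a benzene ring bearing a cyano group on N4. C8 and C9 leave as `C=C`, and N4 and C2 stay with the benzene ring in `N#Cc1cccc(N=C=O)c1`. The step drawn here, read from left to right, is a [2+2] cycloreversion of a beta-lactam to an alkene and an isocyanate.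

How high is the saddle point of this step, and what energy separates the two sides? The saddle point and the minima on both sides were optimised at B3LYP-D3(BJ)/def2-SVP, and every other level here is a single point on those geometries. The level is B3LYP-D3(BJ)/def2-SVP in the gas phase and the energies are given in electronic energy, unless something else is named; a barrier is counted from the reactant at its lowest located minimum. The calculation finds a 57.9 kcal/mol barrier in electronic energy above the reactant at its lowest located minimum at B3LYP-D3(BJ)/def2-SVP in the gas phase. For the whole step it gives a 22.0 kcal/mol reaction energy in electronic energy between the separate, relaxed molecules of the two sides at B3LYP-D3(BJ)/def2-SVP in the gas phase.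

What is left when the dispersion term is removed? The single point on the same structures comes to a 57.5 kcal/mol barrier in electronic energy above the reactant at its lowest located minimum at B3LYP/def2-SVP//B3LYP-D3(BJ)/def2-SVP in the gas phase. Beside it stands a 17.0 kcal/mol reaction energy in electronic energy between the separate, relaxed molecules of the two sides at B3LYP/def2-SVP//B3LYP-D3(BJ)/def2-SVP in the gas phase. At B3LYP-D3(BJ)/def2-SVP, in electronic energy, the D3(BJ) dispersion term moves the barrier, counted from the reactant at its lowest located minimum, by 0.3 kcal/mol, which counts as about the same.

What does a change of basis set alone give? This single point yields a 52.9 kcal/mol barrier in electronic energy above the reactant at its lowest located minimum at B3LYP-D3(BJ)/def2-TZVP//B3LYP-D3(BJ)/def2-SVP in the gas phase. The two sides are then separated by a 15.5 kcal/mol reaction energy in electronic energy between the separate, relaxed molecules of the two sides at B3LYP-D3(BJ)/def2-TZVP//B3LYP-D3(BJ)/def2-SVP in the gas phase. Going from B3LYP-D3(BJ)/def2-SVP to B3LYP-D3(BJ)/def2-TZVP//B3LYP-D3(BJ)/def2-SVP, in electronic energy in the gas phase, lowers the barrier, counted from the reactant at its lowest located minimum, by 5.0 kcal/mol.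

Now come the levels built on other functionals, each again on the same structures. The first of them returns a 60.1 kcal/mol barrier in electronic energy above the reactant at its lowest located minimum at M06-2X/6-311+G(d,p)//B3LYP-D3(BJ)/def2-SVP in the gas phase. Its partner for the whole step is a 21.6 kcal/mol reaction energy in electronic energy between the separate, relaxed molecules of the two sides at M06-2X/6-311+G(d,p)//B3LYP-D3(BJ)/def2-SVP in the gas phase. Going from B3LYP-D3(BJ)/def2-SVP to M06-2X/6-311+G(d,p)//B3LYP-D3(BJ)/def2-SVP, in electronic energy in the gas phase, raises the barrier, counted from the reactant at its lowest located minimum, by 2.2 kcal/mol.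

The second single point of this group brings a 64.7 kcal/mol barrier in electronic energy above the reactant at its lowest located minimum at PBE0-D3(BJ)/def2-SVP//B3LYP-D3(BJ)/def2-SVP in the gas phase. Paired with it is a 31.0 kcal/mol reaction energy in electronic energy between the separate, relaxed molecules of the two sides at PBE0-D3(BJ)/def2-SVP//B3LYP-D3(BJ)/def2-SVP in the gas phase. Going from B3LYP-D3(BJ)/def2-SVP to PBE0-D3(BJ)/def2-SVP//B3LYP-D3(BJ)/def2-SVP, in electronic energy in the gas phase, raises the barrier, counted from the reactant at its lowest located minimum, by 6.9 kcal/mol.

The third closes the series with a 60.1 kcal/mol barrier in electronic energy above the reactant at its lowest located minimum at ωB97M-V/def2-TZVP//B3LYP-D3(BJ)/def2-SVP in the gas phase. For the two sides it has a 21.6 kcal/mol reaction energy in electronic energy between the separate, relaxed molecules of the two sides at ωB97M-V/def2-TZVP//B3LYP-D3(BJ)/def2-SVP in the gas phase. Going from B3LYP-D3(BJ)/def2-SVP to ωB97M-V/def2-TZVP//B3LYP-D3(BJ)/def2-SVP, in electronic energy in the gas phase, raises the barrier, counted from the reactant at its lowest located minimum, by 2.2 kcal/mol.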